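How far along its path does the saddle point of this step lie, and where does that place the step among others of its class?

Start at the reactant end of the path, before any bond has started to change. The reaction as drawn is `C/[N+:6]([CH2-:8])=[CH:9]\C#N.CC[C:4]#[CH:5]>>CC[C:4]1=[CH:5][C@@H:9](C#N)[N:6](C)[CH2:8]1`. The step drawn here, read from left to right, is a 1,3-dipolar cycloaddition of an azomethine ylide to an alkyne.

At this end the azomethine ylide `[CH2-:8]/[N+:6](C)=[CH:9]/C#N` and the alkyne `[CH:5]#[C:4]CC` are two molecules with no bond between them. In the ylide, N6 carries a formal positive charge and a methyl group. It is joined by a single bond to C8 and by a double bond to C9. C8 is a methylene end with a formal negative charge and two hydrogens. C9 holds one hydrogen and a cyano group. The two formal charges cancel, and the ylide is neutral overall. In the alkyne, C4 and C5 are joined by the triple bond. C4 bears an ethyl group. C5 is the terminal carbon and bears one hydrogen.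

Two bonds form in this step: C9-C5 and C8-C4. The ylide carbon with the cyano group thus binds the terminal carbon of the alkyne, and the methylene end binds the carbon with the ethyl group. C5-C4 drops from a triple to a double bond, and N6-C9 from a double to a single bond. No bond breaks, so every atom of the two partners ends up in one molecule, the product `CCC1=C[C@@H](C#N)N(C)C1`.

Read round the ring of that product: C4, C5, C9, N6, C8 and back to C4. The ring has five members, one of them nitrogen. The formal charges are gone from the drawing, and N6 is a neutral nitrogen that still carries its methyl group. C4 keeps the ethyl group and C5 keeps its hydrogen, and these two carbons share the double bond of the ring. C9 bears its hydrogen and the cyano group, has N6 and C5 as ring neighbours, and is drawn with a defined configuration. C8 is a methylene group set between N6 and C4. The ethyl and cyano groups stand on C4 and C9, with C5 between those two ring atoms.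

How far a bond has come means the share that it has made of its change in Wiberg bond order between the path's two ends; energies are electronic, at B3LYP-D3(BJ)/def2-SVP, in the gas phase, counted from the complex of the two partners. This step's barrier is 6.8 kcal/mol and its reaction energy -67.5 kcal/mol. The saddle point has C9-C5 at 2.46 Å (bond order 0.22) and C8-C4 at 2.36 Å (bond order 0.25). 23%: so far, on the mean, the two forming bonds have come at the saddle point; over 123 steps of the class, computed alike, the median is 21%, and the middle eight tenths run from 15% to 23%: this step lies at the upper edge of that span, within a point of its end. Cut in two at their median reaction energy, -67.2 kcal/mol, these steps part so: the more downhill half has its saddle points at a median of 19%, the other half at 22%: in this class the bonds have come less far at the saddle points of the more downhill steps; this step is of the more downhill half. Its class beside two others computed alike, in the order of their median reaction energies; each gives that median and the median of how far the bonds have come at the saddle points: this step's own class, 123 steps: -67.2 kcal/mol, 21%; 434 steps of the kind a 1,3-dipolar cycloaddition of an azide to an alkene: -21.0 kcal/mol, 35%; 409 steps of the kind a retro-hetero-Diels-Alder loss of carbon dioxide from a 3,6-dihydro-2-pyranone to a diene: -0.4 kcal/mol, 53%. In this step's class the bonds have come within 6 points of the class's median in eight of ten or more of the steps: so much to allow for on a next step of the class; less far the more downhill that next step is.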